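I start at the reactant end of the path, with the anion `CC(=O)OC[CH2:1][C:9](=[O:7])[N-:6][Cl:5]`. I read it atom by atom. C9 carries O7 and is bonded to C1 and to N6. N6 bears the negative charge and holds Cl5. C1 is a methylene carbon. It is joined to a second methylene carbon, and that one carries the ester oxygen. The ester group stays as drawn on both sides, so I leave it aside.

Now I write the whole step as drawn: `CC(=O)OC[CH2:1][C:9](=[O:7])[N-:6][Cl:5]>>CC(=O)OC[CH2:1][N:6]=[C:9]=[O:7].[Cl-:5]`. As drawn, from left to right, this step is a Hofmann rearrangement of an N-haloamide anion to an isocyanate and a halide ion.

I compare the two sides bond by bond. C1-N6 forms. C1-C9 breaks. N6-Cl5 breaks. C9-N6 rises to a double bond. C1 leaves C9 and ends on N6. Cl5 leaves N6 and ends as a free ion, `[Cl-]`. The other product is `CC(=O)OCCN=C=O`. The drawing stops there. Height, position and sequence are still open, and I need the calculation for them.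

I will track the changing bonds along the path. By bond order is meant the Wiberg bond order in the IAO basis, by charge the IAO charge. Now the energies. The level is B3LYP-D3(BJ)/ma-def2-SVP (with p functions on hydrogen) in a conductor-like polarizable continuum model of water, the energies are given in electronic energy and a barrier is counted from the minimum at the reactant end of the path, unless something else is named; the geometries were optimised in that medium too.

I look at C1-N6, C1-C9 and N6-Cl5. In the calculation, at 4% of the stretch of the path in which the bonds change, the electronic energy at B3LYP-D3(BJ)/ma-def2-SVP (with p functions on hydrogen) in a conductor-like polarizable continuum model of water is 5.8 kcal/mol above the minimum at the reactant end of the path, with C1-N6 at 2.31 Å (bond order 0.04), C1-C9 at 1.57 Å (0.89), N6-Cl5 at 2.02 Å (0.81).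

Where does the transition state lie on the way of C1 from C9 to N6? The transition state is reached at 40% of the stretch of the path in which the bonds change. How far have C1-N6, C1-C9 and N6-Cl5 come there? Judged by how far the bond changes have come at the transition state, 45% on average (under 40% early, over 60% late), the transition state is central; the per cent of the stretch says where it lies on the way, which is another measure.

How high is the barrier that C1 and Cl5 have to pass? What comes out is a barrier that comes to 16.5 kcal/mol in electronic energy above the minimum at the reactant end of the path at B3LYP-D3(BJ)/ma-def2-SVP (with p functions on hydrogen) in a conductor-like polarizable continuum model of water. Beside it stands a barrier that comes to 22.8 kcal/mol in electronic energy above the minimum at the reactant end of the path at ωB97M-V/def2-TZVP//B3LYP-D3(BJ)/ma-def2-SVP (with p functions on hydrogen) in a conductor-like polarizable continuum model of water.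

Do C1-N6, C1-C9 and N6-Cl5 change together, or one after the other? Along the path N6-Cl5 changes before C1-N6, and along the path C1-C9 lags behind N6-Cl5. And what of N6-Cl5 at the transition state itself? At the transition state, N6-Cl5 is further along than C1-N6, and N6-Cl5 is further along than C1-C9 at the transition state. Along the path the bonds change in one stage.

I go on along the path and look at C1, N6 and Cl5 again. Then, at 98% of the stretch of the path in which the bonds change, the electronic energy at B3LYP-D3(BJ)/ma-def2-SVP (with p functions on hydrogen) in a conductor-like polarizable continuum model of water is 23.8 kcal/mol below the minimum at the reactant end of the path, with C1-N6 at 1.51 Å (bond order 0.89), C1-C9 at 2.13 Å (0.06), N6-Cl5 at 3.05 Å (0.01). The point at 98% of that stretch is not the path's end: its energy stands 21.8 kcal/mol above the minimum at the product end of the path. The whole step carries a reaction energy of -45.6 kcal/mol in electronic energy between the minima at the two ends of the path at B3LYP-D3(BJ)/ma-def2-SVP (with p functions on hydrogen) in a conductor-like polarizable continuum model of water.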